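Look at the step as drawn: `Clc1cccc([N+:7](=[CH2:1])[CH-:4]/[CH:2]=[CH:5]\[CH3:8])c1>>Clc1cccc([N:7]([CH3:1])/[CH:4]=[CH:2]\[CH:5]=[CH2:8])c1`. What sits on the reacting atoms? N7 carries a chlorine-bearing aryl ring and two carbons: C1, a methylene end, and C4, which is drawn with the negative charge while N7 bears the positive one. From C4 a chain runs through C2 and C5 to C8, a methyl group, and that methyl group holds H8. Which bonds have to change? H8-C1 forms and H8-C8 breaks. In the drawing, C8-C5 rises to a double bond, C2-C4 rises to a double bond, C5-C2 drops to a single bond and N7-C1 drops to a single bond. C1 ends as a methyl group on N7, and the two formal charges are gone.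

The step drawn here, read from left to right, is a [1,6] shift of hydrogen from a methyl group, cis to the dipole on the far carbon of the vinyl group, to the methylene end of a vinyl azomethine ylide, giving an N-methyl-1-aminodiene.

The saddle point and the minima on both sides were optimised at B3LYP-D3(BJ)/def2-SVP, and every other level you meet here is a single point on those geometries. Two questions are open. How high is the barrier for this hydrogen, and how far does the number differ from level to level?

Unless something else is named, an energy here is an electronic energy at B3LYP-D3(BJ)/def2-SVP in the gas phase and a barrier is counted from the reactant at its lowest located minimum. For the geometry's own level, the calculation finds a 5.1 kcal/mol barrier above the reactant at its lowest located minimum, in electronic energy at B3LYP-D3(BJ)/def2-SVP in the gas phase. What do the single points give? The first one yields a 7.2 kcal/mol barrier above the reactant at its lowest located minimum, in electronic energy at B3LYP/def2-SVP//B3LYP-D3(BJ)/def2-SVP in the gas phase. The second brings a 7.2 kcal/mol barrier above the reactant at its lowest located minimum, in electronic energy at B3LYP-D3(BJ)/def2-TZVP//B3LYP-D3(BJ)/def2-SVP in the gas phase. Next comes a 5.4 kcal/mol barrier above the reactant at its lowest located minimum, in electronic energy at PBE0-D3(BJ)/def2-TZVP//B3LYP-D3(BJ)/def2-SVP in the gas phase. After that you have a 7.6 kcal/mol barrier above the reactant at its lowest located minimum, in electronic energy at M06-2X/def2-TZVP//B3LYP-D3(BJ)/def2-SVP in the gas phase. The list closes with a 6.3 kcal/mol barrier above the reactant at its lowest located minimum, in electronic energy at ωB97X-D/6-311+G(d,p)//B3LYP-D3(BJ)/def2-SVP in the gas phase.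

And the other end of the step, where the diene stands on N7? Here you start from a reaction energy that comes to -26.2 kcal/mol between the reactant and the product, each at its lowest located minimum, in electronic energy at B3LYP-D3(BJ)/def2-SVP in the gas phase. The first single point yields a reaction energy that comes to -25.7 kcal/mol between the reactant and the product, each at its lowest located minimum, in electronic energy at B3LYP/def2-SVP//B3LYP-D3(BJ)/def2-SVP in the gas phase. The second brings a reaction energy that comes to -25.7 kcal/mol between the reactant and the product, each at its lowest located minimum, in electronic energy at B3LYP-D3(BJ)/def2-TZVP//B3LYP-D3(BJ)/def2-SVP in the gas phase. Next comes a reaction energy that comes to -26.1 kcal/mol between the reactant and the product, each at its lowest located minimum, in electronic energy at PBE0-D3(BJ)/def2-TZVP//B3LYP-D3(BJ)/def2-SVP in the gas phase. After that you have a reaction energy that comes to -29.4 kcal/mol between the reactant and the product, each at its lowest located minimum, in electronic energy at M06-2X/def2-TZVP//B3LYP-D3(BJ)/def2-SVP in the gas phase. The list closes with a reaction energy that comes to -29.4 kcal/mol between the reactant and the product, each at its lowest located minimum, in electronic energy at ωB97X-D/6-311+G(d,p)//B3LYP-D3(BJ)/def2-SVP in the gas phase.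

Now set each barrier against the geometry's own level, in the order you have just heard. What is the shift at the first single point? There, going from B3LYP-D3(BJ)/def2-SVP to B3LYP/def2-SVP//B3LYP-D3(BJ)/def2-SVP, in electronic energy in the gas phase, raises the barrier, counted from the reactant at its lowest located minimum, by 2.1 kcal/mol. And at the second? Here, going from B3LYP-D3(BJ)/def2-SVP to B3LYP-D3(BJ)/def2-TZVP//B3LYP-D3(BJ)/def2-SVP, in electronic energy in the gas phase, raises the barrier, counted from the reactant at its lowest located minimum, by 2.1 kcal/mol. Take the third: going from B3LYP-D3(BJ)/def2-SVP to PBE0-D3(BJ)/def2-TZVP//B3LYP-D3(BJ)/def2-SVP, in electronic energy in the gas phase, moves the barrier, counted from the reactant at its lowest located minimum, by 0.3 kcal/mol: the two values count as about the same. For the fourth, going from B3LYP-D3(BJ)/def2-SVP to M06-2X/def2-TZVP//B3LYP-D3(BJ)/def2-SVP, in electronic energy in the gas phase, raises the barrier, counted from the reactant at its lowest located minimum, by 2.5 kcal/mol. And for the fifth, going from B3LYP-D3(BJ)/def2-SVP to ωB97X-D/6-311+G(d,p)//B3LYP-D3(BJ)/def2-SVP, in electronic energy in the gas phase, raises the barrier, counted from the reactant at its lowest located minimum, by 1.2 kcal/mol.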